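`O=c1o[cH:1][c:4](C(F)(F)F)[cH:7][cH:9]1.CS[C:2]#[C:8]C>>CS[C:2]1=[C:8](C)[C@H:1]2OC(=O)[C@@H:9]1[CH:7]=[C:4]2C(F)(F)F`

`CO[c:4]1[cH:7][cH:9]c(=O)o[cH:1]1.CS[C:2]#[C:8]C>>CO[C:4]1=[CH:7][C@H:9]2C(=O)O[C@@H:1]1[C:8](C)=[C:2]2SC`

Read from left to right, both reactions drawn here are of one class: each is a Diels-Alder reaction of a 2-pyrone with an alkyne.

The single change between the two structures lies on C4 of the pyrone: the trifluoromethyl member carries a trifluoromethyl group there, the methoxy member a methoxy group. Every other atom of the two drawings is the same. The pyrone is a ring made up of the ring oxygen, the carbonyl carbon, C9, C7, C4 and C1, with C1 bonded to the ring oxygen and C9 bonded to the carbonyl carbon. Its partner in both members is an alkyne, C2-C8, with a methylthio group on C2 and a methyl group on C8. Two bonds form, C9-C2 and C1-C8, the same two in both members, and no bond breaks. Within the pyrone ring, C7-C4 rises to a double bond, while C9-C7 and C4-C1 drop to single bonds; C2-C8 is drawn as a double bond in the products. The changed group stands on an atom that forms no new bond to the alkyne, and that atom is directly bonded to C1, which does form one. Each product is a bridged bicyclic lactone: C1 and C9 are the bridgeheads, joined by three bridges of two atoms each, namely the ring oxygen with the carbonyl carbon, C4 with C7, and C8 with C2. The trifluoromethyl or methoxy group stands on the double bond C7-C4 of the product.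

The kind of energy and the medium stay the same throughout: electronic energy, in the gas phase; either member's barrier starts from the separated molecules; the energies at both levels rest on the geometries optimised at B3LYP-D3(BJ)/def2-SVP; two barriers that lie 1.0 kcal/mol or less apart count as too close to call.

At B3LYP-D3(BJ)/def2-SVP the calculation gives 12.5 kcal/mol for the trifluoromethyl member and 17.3 kcal/mol for the methoxy member; between the two lies a gap of 4.8 kcal/mol, the trifluoromethyl member being the lower.

At B3LYP-D3(BJ)/def2-TZVP one finds a barrier of 16.0 kcal/mol for the trifluoromethyl member and of 20.7 kcal/mol for the methoxy member, a gap of 4.7 kcal/mol with the trifluoromethyl member as the lower.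

The trifluoromethyl member's barrier moves by +3.5 kcal/mol from B3LYP-D3(BJ)/def2-SVP to B3LYP-D3(BJ)/def2-TZVP, the methoxy member's by +3.4 kcal/mol; the gap, the methoxy member's barrier less the trifluoromethyl member's, goes from +4.8 kcal/mol to +4.7 kcal/mol: a move of 0.1 kcal/mol.

Over 533 counted pairs, made of 315 reactions of this class, a gap moves by 0.5 kcal/mol in the median where a barrier moves by 3.7 kcal/mol (sizes alone), and by 1.0 kcal/mol or less in eight pairs of ten; of the 344 pairs whose gap is called at B3LYP-D3(BJ)/def2-SVP, the order is kept at B3LYP-D3(BJ)/def2-TZVP by 296, turned round by none and too close to call for 48; this pair is among those counted.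

With a further pair of the class in view, the gap at B3LYP-D3(BJ)/def2-TZVP is estimated as the gap at B3LYP-D3(BJ)/def2-SVP, plus or minus 1.0 kcal/mol in eight cases of ten; a barrier by itself moves by 3.7 kcal/mol in the median, at least twice as far as a gap (0.5 kcal/mol); the 1.0 kcal/mol comes from the spread of the gaps' moves and holds nothing of the error of either level.

This pair's own move of the gap, 0.1 kcal/mol, lies within the 1.0 kcal/mol of eight in ten; the order of the two holds, with the trifluoromethyl member the lower at B3LYP-D3(BJ)/def2-SVP as at B3LYP-D3(BJ)/def2-TZVP.

How often such an estimate holds was counted on some computed cases of the class; for further cases it may hold less often.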